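Start with the groups on the reacting atoms, which you can read straight off the drawing: `CCC[C@@:5]1([C:7](C)=O)[CH:3]=[CH:6][CH:1]=[CH:4]1>>CCC[C:5]1=[CH:4][CH:1]=[CH:6][C@H:3]1[C:7](C)=O`. The step drawn here, read from left to right, is a [1,5]-sigmatropic shift of an acyl group around a cyclopentadiene ring.

What sits on C5 in the reactant? Two groups: an unbranched propyl chain and an acetyl group, joined through its carbonyl carbon C7. C5 is the one saturated carbon of the five-membered ring. With its ring neighbours C3 and C4, it has four carbon partners and no hydrogen. And next to C5? C3 and C4 each bear one hydrogen, and each is the end of a ring double bond: C3 is double-bonded to C6, and C4 to C1. C6 and C1 each bear one hydrogen as well, and a single bond joins them as drawn. The molecule carries no formal charge, and both sides of the reaction hold the same atoms.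

Which bonds must change? C7-C5 breaks, and C7-C3 forms in the same step. The acetyl group stays whole: C7 keeps its methyl group and its carbon-oxygen double bond on both sides, and the propyl chain stays on C5. What becomes of the ring bonds? C3-C6 drops to a single bond, and C1-C4 drops to a single bond. C5-C4 rises to a double bond, and C6-C1 rises to a double bond. The ring keeps its five carbons.

What is new in the product? The saturated ring carbon is now C3, bearing one hydrogen and the acetyl group, while C5 bears the propyl chain as a double-bond carbon of the ring.

Both barriers count from the reactant at its lowest located minimum, at B3LYP-D3(BJ)/def2-SVP in the gas phase, with geometries and harmonic frequencies of that level; in this class one molecule passes through the saddle point. Zero-point energy is what a molecule's vibrations keep at absolute zero; a barrier takes in its change from starting point to saddle point. The barrier goes from 18.8 kcal/mol in electronic energy to 18.1 kcal/mol with zero-point energy: by -0.7 kcal/mol. Four in five of 145 counted reactions of the class show a correction from -1.5 kcal/mol to -0.8 kcal/mol, median -1.0 kcal/mol. What to try on a further reaction of the class: take off 1.0 kcal/mol, allow a margin of 0.5 kcal/mol; at least four cases in five stayed inside that. For this reaction the median correction gives 17.8 kcal/mol, the computed barrier 18.1 kcal/mol: a gap of 0.3 kcal/mol, inside the margin.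

How often such an estimate holds was counted on some computed cases of the class; for further cases it may hold less often.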